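What has to happen to the bonds when `COC(=O)c1ccc([C:5]2=[CH:6][C@@H:4]3O[C@H:7]2[CH:1]=[CH:2]3)cc1>>COC(=O)c1ccc([C:5]#[CH:6])cc1.o1[cH:4][cH:2][cH:1][cH:7]1` is read from left to right?

Two bonds have to break, C4-C6 and C5-C7, and no bond forms between atoms that are apart on the left. The step drawn here, read from left to right, is a retro-Diels-Alder loss of an alkyne from a 7-oxanorbornadiene to a furan.

Take the left side to begin with. The reactant `COC(=O)c1ccc([C:5]2=[CH:6][C@H:4]3[CH:2]=[CH:1][C@@H:7]2O3)cc1` is one bicyclic molecule: a ring of six carbons, running C4, C6, C5, C7, C1, C2, with a single oxygen bridging C4 and C7. This ring holds two carbon-carbon double bonds, one between C5 and C6 and one between C1 and C2. C4 is bonded to the oxygen, C6 and C2, and C7 is bonded to the oxygen, C5 and C1; each of these two carbons bears one hydrogen. C6, C1 and C2 also bear one hydrogen each. C5 bears no hydrogen: it carries a benzene ring, and a methyl ester group sits at the ring position opposite C5.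

The right side has two molecules. C5 and C6 leave as `[CH:6]#[C:5]c1ccc(C(=O)OC)cc1`, a terminal alkyne with the substituted benzene ring on C5 and a hydrogen on C6, and C5-C6 rises to a triple bond. The remaining four carbons and the oxygen make up the furan `[cH:1]1[cH:2][cH:4]o[cH:7]1`, a five-membered ring in which the oxygen joins C4 and C7. In this ring C4-C2 rises to a double bond, C1-C7 rises to a double bond, and C2-C1 drops to a single bond.

Electronic energies in the gas phase are used throughout; a reaction energy is the difference between the separate, relaxed molecules of the two sides; only the level of the energy changes: the geometries are those of B3LYP-D3(BJ)/def2-SVP. At B3LYP/def2-SVP this step's reaction energy is 5.0 kcal/mol; at B3LYP-D3(BJ)/def2-SVP it is 12.5 kcal/mol; the shift is +7.5 kcal/mol. Among the 242 steps counted for this class, the median shift is +7.0 kcal/mol and eight of ten fall between +5.5 kcal/mol and +10.2 kcal/mol; among those counted, this step lies inside that span. On a further step of the class, its reaction energy at B3LYP/def2-SVP plus 7.0 kcal/mol stands for the one at B3LYP-D3(BJ)/def2-SVP, give or take 3.2 kcal/mol, as far as that span reaches from the median; that margin is on the change of level alone. Worked on this step, 5.0 kcal/mol plus 7.0 kcal/mol makes 12.0 kcal/mol; the value computed at B3LYP-D3(BJ)/def2-SVP is 12.5 kcal/mol; 0.5 kcal/mol apart, inside the margin.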